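`CC(C)C[C@@H:6](C)[C:2](=O)[N:5]=[N+:4]=[N-:8]>>CC(C)C[C@@H:6](C)[N:5]=[C:2]=O.[N:4]#[N:8]`

`COC[C@H:6](C)[C:2](=O)[N:5]=[N+:4]=[N-:8]>>COC[C@H:6](C)[N:5]=[C:2]=O.[N:4]#[N:8]`

Taken from left to right as drawn, each of the two reactions is a Curtius rearrangement.

Same in both, note to self: the reacting core. C2 carries the carbonyl oxygen and is bonded to C6 on one hand and to the azide chain N5, N4, N8 on the other. That makes the left-hand side of each reaction one molecule, an acyl azide. The right-hand side of each is two molecules, an isocyanate and dinitrogen. Bonds, for the isobutyl member and the methoxymethyl member at once: C6-N5 is the new bond on the right, and C6-C2 and N5-N4 are gone. C2-N5 rises to a double bond, which leaves N5 between C6 and C2, and C2 between N5 and the oxygen. N4-N8 rises to a triple bond, and that pair of atoms is the dinitrogen. The one change between members is the group on C6: isobutyl in the isobutyl member, methoxymethyl in the methoxymethyl member. C6 is itself an atom whose bonds change, so on each side the group sits directly on a reacting atom, and that atom is bonded to C2 on the left and to N5 on the right. In the methoxymethyl member the group's oxygen has one carbon between it and C6. In the isobutyl member the branching carbon stands at that same place.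

Reaction energies are ranked with their signs, the more negative being the lower, and not ranked at 1.0 kcal/mol or less apart; what is compared throughout is the electronic reaction energy at B3LYP-D3(BJ)/def2-SVP; the same structures, those optimised in the gas phase, are used in both media; for both members the reaction energy is taken between the separate, relaxed molecules of the two sides, right-hand side less left-hand side.

In the gas phase the reaction energy of the isobutyl member is -45.2 kcal/mol and that of the methoxymethyl member -46.1 kcal/mol: a difference of 0.9 kcal/mol, too close to call.

The reaction energies in a conductor-like polarizable continuum model of toluene are -44.9 kcal/mol (the isobutyl member) and -46.0 kcal/mol (the methoxymethyl member); the difference comes to 1.1 kcal/mol, and the lower value belongs to the methoxymethyl member.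

The difference, the methoxymethyl member's reaction energy less the isobutyl member's, is what a formal exchange would cost or give: the methoxymethyl member's reaction forwards together with the isobutyl member's backwards.

On going from the gas phase to the conductor-like model of toluene the reaction energy of the isobutyl member shifts by +0.3 kcal/mol, the one of the methoxymethyl member by +0.1 kcal/mol; that takes the difference from -0.9 kcal/mol to -1.1 kcal/mol: a change of 0.2 kcal/mol.

For this class the count runs over 297 pairs, which draw on 203 reactions: the median sizes are 0.3 kcal/mol for the shift of a reaction energy and 0.2 kcal/mol for the change of a difference; in eight pairs out of ten the change stays at 0.5 kcal/mol or less; ranking is possible in the gas phase for 148 pairs: in the conductor-like model of toluene the ranking comes out the same in 139, opposite in none, too close to call in 9; the pairs counted for the class include this pair.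

In the case of one more pair from this class, take the difference as it stands in the gas phase and use that value in the conductor-like model of toluene: eight pairs out of ten stay within 0.5 kcal/mol; the lower member stays the lower in 139 of 148 pairs that can be ranked; single reaction energies are shifted more, but less than twice as much: 0.3 kcal/mol against 0.2 kcal/mol in the median; the 0.5 kcal/mol reflects how the differences scatter, not how accurate the continuum model is.

Held against that rule, this pair's difference changes by 0.2 kcal/mol, within the rule's 0.5 kcal/mol; and a ranking is possible in the conductor-like model of toluene (the methoxymethyl member lower) but not in the gas phase.

How often such an estimate holds was counted on some computed cases of the class; for further cases it may hold less often.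

With the geometries unchanged, a better level, ωB97M-V/def2-TZVP, gives gas-phase reaction energies of -54.0 kcal/mol for the isobutyl member and -55.1 kcal/mol for the methoxymethyl member.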